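Look at the reaction as drawn, and start with what sits on the reacting atoms: `Clc1ccc([C:3]#[N+:2][S-:7])cc1.CO[C:9]#[C:4]C>>CO[c:9]1[c:3](-c2ccc(Cl)cc2)[n:2][s:7][c:4]1C`. On the left stands a chain of three atoms, C3, N2 and S7. What does C3 carry? A benzene ring, and that ring bears a chlorine atom at the position opposite C3. N2 carries no group of its own: it is bonded to C3 by a triple bond and to S7 by a single bond, and it bears the formal positive charge. S7 ends the chain, bears the formal negative charge and has nothing else on it. Now the partner, a small alkyne with two carbons, C9 and C4, joined by a triple bond. C9 carries a methoxy group, attached through its oxygen. C4 carries a methyl group. You can tell the two ends of that triple bond apart at a glance.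

As drawn, from left to right, this step is a 1,3-dipolar cycloaddition of a nitrile sulfide to an alkyne.

What happens to these atoms? Two bonds form, and you find both by comparing the labels on the two sides. C3-C9 is a new bond, and it joins the carbon with the chlorophenyl group to the carbon with the methoxy group. S7-C4 is the other new bond, and it joins the sulfur to the carbon with the methyl group. Does anything come apart? Nothing does: no bond is marked as broken on going from left to right. C3-N2 is drawn as a triple bond on the left and as a bond of the ring on the right. C9-C4 changes in the same way, from the triple bond of the alkyne to a bond of the ring.

What is the product, then? It is an isothiazole, a five-membered ring with sulfur and nitrogen side by side. Walk around it from N2: next comes C3 with the chlorophenyl group, then C9 with the methoxy group, then C4 with the methyl group, then S7, which brings you back to N2. Every group stays on the atom that carried it on the left. And the formal charges? The product as drawn has none.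

A bond's progress is the share made of its change in Wiberg bond order from end to end of the path; the energies, electronic, in the gas phase, at B3LYP-D3(BJ)/def2-SVP, count from the complex of the two partners. The barrier comes to 18.2 kcal/mol, the reaction energy to -75.3 kcal/mol. The saddle point in numbers: C3-C9 2.30 Å (bond order 0.22) and S7-C4 2.79 Å (bond order 0.21). 18%: so far, on the mean, the two forming bonds have come at the saddle point; over 205 steps of the class, computed alike, the median is 18%, and the middle eight tenths run from 16% to 20%: this step lies inside that span. Of these steps the half with a reaction energy of -75.4 kcal/mol or under has its saddle points at a median of 17%, the other half at 19%: in this class the bonds have come less far at the saddle points of the more downhill steps; this step is of the less downhill half. Its class beside two others computed alike, in the order of their median reaction energies; each gives that median and the median of how far the bonds have come at the saddle points: this step's class, 205 steps: -75.4 kcal/mol, 18%; a 1,3-dipolar cycloaddition of a sulfine (a thiocarbonyl oxide) to an alkene, 299 steps: -30.6 kcal/mol, 37%; a four-electron ring opening of a 1-azetine, 284 steps: -6.2 kcal/mol, 46%. On a next step of this step's class allow for 2 points to either side of the class's median: eight of ten or more of its steps lie within that; less far the more downhill that next step is. This step's reaction energy is better taken from ωB97M-V/def2-TZVP, which on the same geometries gives -84.8 kcal/mol. At ωB97M-V/def2-TZVP the median reaction energy for this step's class would be about -83 kcal/mol in place of -75.4 kcal/mol. At ωB97M-V/def2-TZVP the median reaction energy for the 1,3-dipolar cycloaddition of a sulfine to an alkene would be about -27 kcal/mol in place of -30.6 kcal/mol.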